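On the left of `C/[N:1]=[CH:8]/[O:6][C:9](=O)C(F)F>>C[N:1]([CH:8]=[O:6])[C:9](=O)C(F)F`, N1 carries a methyl group and a double bond to C8. C8 bears one hydrogen and O6, and O6 is joined to C9, the carbonyl carbon of a difluoroacetyl group.

Which bonds change? N1-C9 forms and O6-C9 breaks, so the difluoroacetyl group moves from O6 to N1. In the same step C8-O6 rises to a double bond and C8-N1 drops to a single bond.

The step drawn here, read from left to right, is a Mumm rearrangement.

What cost would one expect from these structures? The forecaster reasoned that the difluoromethyl group would make C9 a good electrophile. It reasoned that the lone pair on N1 could reach C9 without rotation. The forecaster judged a cyclic transition state through N1, C8, O6 and C9 to be intrinsically costly, and it expected only moderate nucleophilicity from N1. The forecaster concluded that these costs would outweigh the help from C9.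

And where should the step end? The forecaster expected the product to be favoured. It reasoned that the lone pair on N1 would delocalise into two carbonyl groups, and that a formyl carbon-oxygen double bond would replace a weaker carbon-nitrogen double bond and an ester linkage. The forecaster thought the two acyl groups would compete for that lone pair. It mistakenly judged the difluoroacetyl group a weaker partner than an ordinary acyl group (the fluorines in fact make it a stronger acceptor of the lone pair), and it expected both points to temper the gain.

How high is the climb? What follows is electronic energy at ωB97M-V/def2-TZVP on geometries from B3LYP-D3(BJ)/def2-SVP in the gas phase wherever nothing else is named, with each barrier counted from the reactant at its lowest located minimum. The calculation finds a barrier of 16.5 kcal/mol in electronic energy above the reactant at its lowest located minimum at ωB97M-V/def2-TZVP//B3LYP-D3(BJ)/def2-SVP in the gas phase. The blind forecast of 30.0 kcal/mol for the barrier in electronic energy above the reactant at its lowest located minimum at ωB97M-V/def2-TZVP//B3LYP-D3(BJ)/def2-SVP in the gas phase lies 13.5 kcal/mol over the calculated value.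

What do other levels give for this saddle point? On the geometries optimised at B3LYP-D3(BJ)/def2-SVP, the saddle point's and those of the minima on both sides, the barrier in electronic energy above the reactant at its lowest located minimum in the gas phase comes to 14.9 kcal/mol at B3LYP-D3(BJ)/def2-SVP, 18.1 kcal/mol at M06-2X/6-311+G(d,p), 13.2 kcal/mol at PBE0-D3(BJ)/def2-SVP, 16.3 kcal/mol at ωB97X-D/6-311+G(d,p) and 16.5 kcal/mol at ωB97M-V/def2-TZVP.

Each shift can be read on its own. Starting with the first, in electronic energy in the gas phase, the change from B3LYP-D3(BJ)/def2-SVP to M06-2X/6-311+G(d,p)//B3LYP-D3(BJ)/def2-SVP raises the barrier, counted from the reactant at its lowest located minimum, by 3.2 kcal/mol. Next, in electronic energy in the gas phase, the change from B3LYP-D3(BJ)/def2-SVP to PBE0-D3(BJ)/def2-SVP//B3LYP-D3(BJ)/def2-SVP lowers the barrier, counted from the reactant at its lowest located minimum, by 1.7 kcal/mol. Finally, in electronic energy in the gas phase, the change from B3LYP-D3(BJ)/def2-SVP to ωB97X-D/6-311+G(d,p)//B3LYP-D3(BJ)/def2-SVP raises the barrier, counted from the reactant at its lowest located minimum, by 1.4 kcal/mol.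

What does a surrounding continuum do? For acetonitrile, going from the gas phase to a conductor-like polarizable continuum model of acetonitrile at B3LYP-D3(BJ)/def2-SVP, in electronic energy, moves the barrier, counted from the reactant at its lowest located minimum, by 0.7 kcal/mol, which counts as about the same, while going from the gas phase to the SMD (solvation model based on density) continuum model of acetonitrile at B3LYP-D3(BJ)/def2-SVP, in electronic energy, lowers the barrier, counted from the reactant at its lowest located minimum, by 1.5 kcal/mol. For toluene, going from the gas phase to a conductor-like polarizable continuum model of toluene at B3LYP-D3(BJ)/def2-SVP, in electronic energy, moves the barrier, counted from the reactant at its lowest located minimum, by 0.4 kcal/mol, which counts as about the same, while going from the gas phase to the SMD (solvation model based on density) continuum model of toluene at B3LYP-D3(BJ)/def2-SVP, in electronic energy, lowers the barrier, counted from the reactant at its lowest located minimum, by 1.7 kcal/mol.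

Where does the step lead? The path has a -22.3 kcal/mol reaction energy in electronic energy between the minima at the two ends of the path at B3LYP-D3(BJ)/def2-SVP in the gas phase. It has a -19.9 kcal/mol reaction energy in electronic energy between the minima at the two ends of the path at ωB97M-V/def2-TZVP//B3LYP-D3(BJ)/def2-SVP in the gas phase. The step shows a -19.2 kcal/mol reaction energy in electronic energy between the separate, relaxed molecules of the two sides at ωB97M-V/def2-TZVP//B3LYP-D3(BJ)/def2-SVP in the gas phase. The blind forecast of -14.0 kcal/mol for the reaction energy in electronic energy between the separate, relaxed molecules of the two sides at ωB97M-V/def2-TZVP//B3LYP-D3(BJ)/def2-SVP in the gas phase lies 5.2 kcal/mol over the calculated value.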